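Two azides meet the same alkyne, `C#CC(F)(F)F`, and the drawn structures show where they part. In the phenylsulfonyl member, `[N-:1]=[N+:4]=[N:9]S(=O)(=O)c1ccccc1`, the sulfur of the sulfonyl group is bonded directly to N9. In the benzyl member, `[N-]=[N+]=NCc1ccccc1`, a methylene carbon stands in that place. The two reactions are `O=S(=O)(c1ccccc1)[N:9]=[N+:4]=[N-:1].FC(F)(F)[C:5]#[CH:8]>>O=S(=O)(c1ccccc1)[n:9]1[n:4][n:1][c:5](C(F)(F)F)[cH:8]1` and `c1ccc(C[N:9]=[N+:4]=[N-:1])cc1.FC(F)(F)[C:5]#[CH:8]>>FC(F)(F)[c:5]1[n:1][n:4][n:9](Cc2ccccc2)[cH:8]1`. In each, N9-C8 forms and N1-C5 forms. The varied group therefore sits on a reacting atom itself, while N1 lies at the opposite end of the azide chain, beyond N4. On the alkyne, C5 carries the trifluoromethyl group and C8 a hydrogen.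

The forecaster reasoned that the trifluoromethyl group would leave the triple bond electron-poor. The reaction should then rest mainly on donation from the filled azide orbital on N1 into the empty alkyne orbital, a premise that is probably mistaken in its choice of N1, since an azide's nucleophilic end is the substituted nitrogen, here N9. On that premise, the forecaster expected the phenylsulfonyl group to drain density from the azide unit and make N1 a poorer donor. The benzyl azide would keep a higher-lying filled orbital and a more nucleophilic N1. The forecaster thought that easier bending of the sulfonyl azide would offset part of this. The forecaster concluded that the benzyl member would have the lower barrier and gave a figure for the gap.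

The level is ωB97M-V/def2-TZVP//B3LYP-D3(BJ)/def2-SVP in the gas phase, the energies are given in electronic energy and a barrier is counted from the separated molecules, unless something else is named. The blind forecast that the benzyl member would have the lower barrier holds: the barrier in electronic energy above the separated molecules at ωB97M-V/def2-TZVP//B3LYP-D3(BJ)/def2-SVP in the gas phase for the benzyl member, 15.7 kcal/mol, is lower than that for the phenylsulfonyl member, 17.6 kcal/mol. Between the two members, the barrier in electronic energy above the separated molecules at ωB97M-V/def2-TZVP//B3LYP-D3(BJ)/def2-SVP in the gas phase of the phenylsulfonyl member lies 1.9 kcal/mol above that of the benzyl member. For the size of that gap, the blind forecast of 2.0 kcal/mol for the gap by which the benzyl member would lie below the other, both barriers taken in electronic energy above the separated molecules at ωB97M-V/def2-TZVP//B3LYP-D3(BJ)/def2-SVP in the gas phase, came out 0.1 kcal/mol too large, which counts as a hit.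

The transition states come next. Bond orders are Wiberg bond orders in the IAO basis and charges are IAO charges, at B3LYP-D3(BJ)/def2-SVP. At N9, which carries the varied group, the charge on N9 at the transition state of the phenylsulfonyl member, -0.42 e, is more negative than that at the transition state of the benzyl member, -0.19 e. At the terminal nitrogen, the charge on N1 at the transition state of the benzyl member, -0.13 e, is more negative than that at the transition state of the phenylsulfonyl member, -0.09 e. N9-C8 is the bond at the varied position, and N1-C5 is its partner at the other end of the azide. At the transition state of the phenylsulfonyl member, N9-C8 and N1-C5 are about equally far along, and N9-C8 and N1-C5 are about equally far along at the transition state of the benzyl member. The two members are about the same in the share of its change in bond order that N9-C8 has made, the share of its change in bond order that N1-C5 has made, the charge on C8 and the charge on C5, all at the transition state. On the position along the path, the transition state is early in both members.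

Where the step ends, the reaction energy in electronic energy between the separate, relaxed molecules of the two sides at ωB97M-V/def2-TZVP//B3LYP-D3(BJ)/def2-SVP in the gas phase for the benzyl member, -81.2 kcal/mol, is lower than that for the phenylsulfonyl member, -70.2 kcal/mol. Last comes the level of the geometries, where the barrier in electronic energy above the separated molecules at B3LYP-D3(BJ)/def2-SVP in the gas phase for the benzyl member, 10.6 kcal/mol, is lower than that for the phenylsulfonyl member, 12.1 kcal/mol.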